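What the forecaster had: the two structures with their labelled atoms, the bonds that change, the level of theory, the medium and the question asked. What it lacked: any number of the calculation. So first the structures, as it saw them.

The reaction as drawn is `Br/[CH:1]=[CH:3]/[CH:8]=[CH2:2].Brc1ccc(C[CH:4]=[O:7])cc1>>Brc1ccc(C[C@H:4]2[CH2:2][CH:8]=[CH:3][C@@H:1](Br)[O:7]2)cc1`.

As drawn, from left to right, this step is a hetero-Diels-Alder reaction of a diene with a heterodienophile.

Partner A is `[CH2:2]=[CH:8]/[CH:3]=[CH:1]/Br`, which bears C1, C2, C3 and C8, and partner B is `[O:7]=[CH:4]Cc1ccc(Br)cc1`, which bears C4 and O7.

Reading along partner A, the chain runs C1, C3, C8, C2, with the bromine on C1 and double bonds at C3-C1 and C2-C8. Partner B has its carbonyl, C4 double-bonded to O7, on a methylene that is attached to a para-bromophenyl ring. Two bonds form, C2-C4 and C1-O7. C8-C3 rises to a double bond. C2-C8, C3-C1 and C4-O7 each drop to a single bond. The ring of the drawn product holds six atoms: C1, C3, C8, C2, C4 and O7. The drawing leaves three things open: how high the climb is, how long the forming bonds are at the transition state, and where along the path that state lies.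

Now the forecaster's reasoning. The forecaster assumed that a carbonyl partner would give two unequal bonds. The forecaster reasoned that the lone pairs of the bromine on C1 would push electron density toward C2. It reasoned that this would make C2 the nucleophilic end of the diene. The forecaster thought the oxygen would polarise the carbonyl and make C4 the electrophilic end. The forecaster expected C2 to attack C4 first; it expected C1-O7 to lag behind. At the transition state, C2-C4 should therefore be the shorter of the two distances.

For the barrier, the forecaster argued that a carbonyl is a poor dienophile without an acid activator. It thought the bromine would do little for the frontier orbital gap of the diene. It reasoned that both points should push the barrier up.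

For the look of the transition state, the forecaster pictured one bond well formed and the other still long. It pictured the diene partly flattened toward its product geometry. It concluded that the transition state should be central.

Now the calculation. Unless something else is named, barriers are counted from the separated molecules and given in electronic energy, in the gas phase, at ωB97M-V/def2-TZVP//B3LYP-D3(BJ)/def2-SVP.

The climb comes out as a 22.2 kcal/mol barrier in electronic energy above the separated molecules at ωB97M-V/def2-TZVP//B3LYP-D3(BJ)/def2-SVP in the gas phase. The blind forecast of 30.0 kcal/mol for the barrier in electronic energy above the separated molecules at ωB97M-V/def2-TZVP//B3LYP-D3(BJ)/def2-SVP in the gas phase turned out 7.8 kcal/mol too high.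

For the energy balance of the step, the calculation has a reaction energy of -32.3 kcal/mol in electronic energy between the separate, relaxed molecules of the two sides at ωB97M-V/def2-TZVP//B3LYP-D3(BJ)/def2-SVP in the gas phase.

The frontier orbitals come next. Partner A has the HOMO of partner A at -6.5 eV at B3LYP-D3(BJ)/def2-SVP and the LUMO of partner A at -1.3 eV at B3LYP-D3(BJ)/def2-SVP. Partner B has the HOMO of partner B at -6.6 eV at B3LYP-D3(BJ)/def2-SVP and the LUMO of partner B at -1.0 eV at B3LYP-D3(BJ)/def2-SVP. Across the two partners, the gap from the HOMO of partner A to the LUMO of partner B at B3LYP-D3(BJ)/def2-SVP, 5.5 eV, and the gap from the HOMO of partner B to the LUMO of partner A at B3LYP-D3(BJ)/def2-SVP, 5.3 eV, are about the same.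

On to the geometry, which is the endo transition state, with the reacting atoms in a ring of six. For the new carbon-carbon bond the optimised path has a C2-C4 distance of 1.53 Å at the product end of the path and a C2-C4 distance of 1.92 Å at the transition state. The forecast of 2.05 Å for C2-C4 turned out 0.13 Å too long, which counts as a hit.

On the oxygen side, the calculation has a C1-O7 distance of 1.35 Å at the product end of the path and a C1-O7 distance of 2.16 Å at the transition state. The forecast of 2.30 Å for C1-O7 turned out 0.14 Å too long, which counts as a hit.

Now the bond orders: by bond order is meant the Wiberg bond order in the IAO basis, by charge the IAO charge, at B3LYP-D3(BJ)/def2-SVP. Along the chain of partner A stand a C8-C3 bond order of 1.41 at the transition state, a C2-C8 bond order of 1.36 and a C3-C1 bond order of 1.48. The carbonyl of partner B comes with a C4-O7 bond order of 1.41.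

Charge has moved between the partners: partner A has given up 0.24 e of charge at the transition state, and partner B has taken up 0.24 e of charge at the transition state. Atom by atom, the computed path has a charge of -0.38 e on O7 at the reactant end of the path and a charge of -0.48 e on O7 at the transition state. The carbonyl carbon shows a charge of 0.28 e on C4 at the reactant end of the path and a charge of 0.17 e on C4 at the transition state. At the bromine end of the diene there is a charge of -0.19 e on C1 at the reactant end of the path and a charge of -0.08 e on C1 at the transition state. The other end of the diene has a charge of -0.29 e on C2 at the reactant end of the path and a charge of -0.28 e on C2 at the transition state.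

The final question is the pair of forming bonds. The bond order of C1-O7 at the transition state, 0.29, is smaller than that of C2-C4, 0.54. At the transition state, C2-C4 is further along than C1-O7. In terms of progress, C2-C4 stands at 54% of its change in bond order at the transition state, and C1-O7 stands at 25% of its change in bond order. On average the two forming bonds stand at 39% of their change in bond order. The blind forecast that the transition state would be central does not hold: this is an early transition state.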